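`C[C:6]1(C)[CH:5]=[C:2](c2ccc(Br)cc2)[CH:7]=[CH:8][S:9]1>>C[C:6](C)=[CH:5]/[C:2](c1ccc(Br)cc1)=[CH:7]\[CH:8]=[S:9]`

`CO[C:2]1=[CH:5][C:6](C)(C)[S:9][CH:8]=[CH:7]1>>CO/[C:2]([CH:5]=[C:6](C)C)=[CH:7]/[CH:8]=[S:9]`

As drawn, from left to right, either reaction is a six-electron ring opening of a 2H-thiopyran, in which the bond from sulfur to the saturated ring carbon breaks, to an open-chain thiocarbonyl compound with a cis middle double bond.

The 4-bromophenyl member and the methoxy member share one skeleton, and I want it written down once. The ring has six members: one sulfur and five carbons. By the labels, S9 is bonded to C6 and C8, and the ring runs on from C6 through C5, C2 and C7 to C8. C6 is the saturated carbon and carries two methyl groups; C5-C2 and C7-C8 are the two ring double bonds.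

What changes in the drawing is also shared. S9-C6 breaks, the one bond lost in either reaction, and no bond forms. Around the chain, C6-C5 rises to a double bond, C2-C7 rises to a double bond and S9-C8 rises to a double bond, while C5-C2 drops to a single bond and C7-C8 drops to a single bond.

Now the one difference. The 4-bromophenyl member has a 4-bromophenyl group on C2, attached through a carbon of the benzene ring, with the bromine para to that link. The methoxy member has a methoxy group on C2, attached through its oxygen. C2 lies across the ring from S9, with C5 between it and C6. It is no end of the broken bond, but both of its ring bonds change order.

The ring is gone in each product: an open chain runs C6, C5, C2, C7, C8, S9, with the two methyl groups on C6 at one end, sulfur doubly bonded to C8 at the other, and the varied group still on C2.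

The geometries come from B3LYP-D3(BJ)/def2-SVP for both kinds of energy, the harmonic frequencies from the same level; the barriers are given at B3LYP-D3(BJ)/def2-SVP, in the gas phase, all of them; which barrier is the lower is said only for gaps over 1.0 kcal/mol; a barrier means, for both members, the height above the reactant at its lowest located minimum; 298.15 K and 1 atm, ideal gas, are the conditions of the free energies.

In electronic energy the calculation gives 23.6 kcal/mol for the 4-bromophenyl member and 18.9 kcal/mol for the methoxy member, a gap of 4.7 kcal/mol with the methoxy member as the lower.

The barriers in free energy are 21.9 kcal/mol for the 4-bromophenyl member and 17.4 kcal/mol for the methoxy member; between the two lies a gap of 4.5 kcal/mol, the methoxy member being the lower.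

The 4-bromophenyl member's barrier moves by -1.7 kcal/mol from electronic energy to free energy, the methoxy member's by -1.5 kcal/mol: the gap (the methoxy member's barrier less the 4-bromophenyl member's) goes from -4.7 kcal/mol to -4.5 kcal/mol and so moves by 0.2 kcal/mol.

With 263 pairs of 242 reactions of this class counted, a gap moves by 0.2 kcal/mol in the median where a barrier moves by 1.6 kcal/mol (sizes alone), and by 0.7 kcal/mol or less in eight pairs of ten; where the gap is called in electronic energy, in 160 pairs, the order holds in free energy in 150, turns in none and is too close to call in 10; this pair is among those counted.

Turning to a further pair of the class, the gap in electronic energy stands for the gap in free energy, give or take 0.7 kcal/mol in eight cases of ten; against a gap's 0.2 kcal/mol, a barrier's own median move is 1.6 kcal/mol: twice as much or more; what is counted is what the change of the kind of energy does to a pair's gap, not the error of the harmonic treatment.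

This pair's gap moves by 0.2 kcal/mol, within the allowance of 0.7 kcal/mol; the order of the two holds, with the methoxy member the lower in electronic energy as in free energy.

How often such an estimate holds was counted on some computed cases of the class; for further cases it may hold less often.

With the geometries unchanged, a better level, ωB97M-V/def2-TZVP, gives electronic barriers of 32.0 kcal/mol for the 4-bromophenyl member and 27.2 kcal/mol for the methoxy member.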